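What sits on the atoms that react? In `[N-:5]=[N+:1]=[O:8].CC(C)C[CH:2]=[CH2:4]>>CC(C)C[C@H:2]1[O:8][N:1]=[N:5][CH2:4]1`, the alkene carbon C2 carries an isobutyl group and one hydrogen, and C4 is a methylene end with two hydrogens. In nitrous oxide, O8 and N5 are the two end atoms on the central nitrogen N1, which bears the formal positive charge; N5 bears the formal negative one.

The step drawn here, read from left to right, is a 1,3-dipolar cycloaddition of nitrous oxide to an alkene.

Which bonds are new? O8-C2 forms at the carbon with the isobutyl group, and N5-C4 forms at the methylene carbon.

Which bonds are gone? No pair of bonded atoms parts as drawn: C2-C4 drops to a single bond, and O8-N1 drops to a single bond.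

What is the product? `CC(C)C[C@H:2]1[O:8][N:1]=[N:5][CH2:4]1` is a five-membered ring of one oxygen, two nitrogens and two carbons, with no formal charge. C2 is drawn there as a stereocentre of one configuration.

Each reaction energy is taken between the separate, relaxed molecules of the two sides; one set of geometries, optimised at B3LYP-D3(BJ)/def2-SVP, serves both levels; the energies are electronic, in the gas phase.

For this step the calculation gives a reaction energy of -5.4 kcal/mol at B3LYP/def2-SVP and of -9.2 kcal/mol at B3LYP-D3(BJ)/def2-SVP: the reaction energy shifts by -3.8 kcal/mol.

In this class, with 152 steps counted, the shift has a median of -5.1 kcal/mol, eight of ten from -6.3 kcal/mol to -3.9 kcal/mol; among those counted, this step lies over that span.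

As to a further step of the class, take 5.1 kcal/mol off its reaction energy at B3LYP/def2-SVP to estimate the one at B3LYP-D3(BJ)/def2-SVP, allowing 1.2 kcal/mol, that span's farthest reach from its median; that margin is on the change of level alone.

This step by the rule: -5.4 kcal/mol less 5.1 kcal/mol comes to -10.5 kcal/mol; the calculation at B3LYP-D3(BJ)/def2-SVP has -9.2 kcal/mol, a gap of 1.3 kcal/mol, outside the margin.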